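Start at the reactant end of the path, before any bond has started to change, with the reaction as drawn: `C[C:2]1=[CH:1][CH2:3][CH:11]=[C:9](c2cccc(F)c2)[CH2:4]1>>C[c:2]1[cH:1][cH:3][cH:11][c:9](-c2cccc(F)c2)[cH:4]1.[H][H]`. The step drawn here, read from left to right, is a loss of dihydrogen from a cyclohexa-1,4-diene to an arene.

The reactant is `C[C:2]1=[CH:1][CH2:3][CH:11]=[C:9](c2cccc(F)c2)[CH2:4]1`, built on a six-membered carbon ring. Going round it, the ring atoms run C1, C2, C4, C9, C11, C3 and back to C1. Two of the ring bonds are double as drawn, C1-C2 and C9-C11, and the other four are single. C3 and C4 are the two methylene carbons of the ring, each with two hydrogens, and they are not bonded to each other. Two ring atoms stand between them on each way round: C1 and C2 on one, C11 and C9 on the other. One hydrogen on each methylene carbon is named here after that carbon, H3 on C3 and H4 on C4, and those are the two that leave.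

Now the groups. C2 carries a methyl group. C9 carries a fluorophenyl ring, with the fluorine meta to the carbon that links this ring to C9. C1 and C11 each carry one hydrogen. C3 therefore has two neighbours bearing hydrogen alone, while C4 stands between the two substituted carbons, with the methyl group on one side and the fluorophenyl ring on the other.

The bond changes can be read straight from the two sides. H3-C3 breaks, C4-H4 breaks, and H3-H4 forms, which makes the second product, dihydrogen, `[H][H]`. No carbon-carbon bond opens or closes. What changes there is the bonding within the ring. C3-C1, C3-C11, C2-C4 and C4-C9, single as drawn in the reactant, become ring bonds of the arene, and so do C1-C2 and C9-C11, double as drawn. The product is `C[c:2]1[cH:1][cH:3][cH:11][c:9](-c2cccc(F)c2)[cH:4]1`, a benzene ring with the methyl group on C2, the fluorophenyl ring on C9, and C4 between them. C3 and C4 each keep their one unnamed hydrogen. The methyl group and the fluorophenyl ring stay bonded where they were.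

At B3LYP-D3(BJ)/def2-SVP in the gas phase: electronic energies, counted from the minimum at the reactant end of the path; a bond's progress is the share made of its change in Wiberg bond order between the path's two ends. 46.3 kcal/mol up to the saddle point, -1.5 kcal/mol from end to end of the path. The saddle point has H3-H4 at 1.03 Å (bond order 0.43), H3-C3 at 1.51 Å (bond order 0.45) and C4-H4 at 1.50 Å (bond order 0.46). The 45 steps of its class, computed alike, have a median of 47% for how far the three forming and breaking bonds have come at the saddle point, and eight of ten lie between 46% and 48%; here it is 48% on the mean: this step lies at the upper edge of that span, within a point of its end. These steps split at their median reaction energy, -3.4 kcal/mol: the more downhill half has its saddle points at a median of 46%, the other half at 48%: in this class the bonds have come less far at the saddle points of the more downhill steps; this step is of the less downhill half. Three classes, computed alike and ordered by their median reaction energies, each with that median and, behind it, the median of how far the bonds have come at its saddle points: 120 steps of the kind an epoxidation of an alkene by a peracid (the Prilezhaev reaction): -52.6 kcal/mol, 28%; 45 steps of the kind a 1,3-dipolar cycloaddition of an azimine to an alkene: -26.9 kcal/mol, 39%; this step's own class, 45 steps: -3.4 kcal/mol, 47%. Within one point of the median of this step's class: there lie eight of ten or more of its steps, and so much a next step of the class has to allow for; less far the more downhill that next step is.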